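What am I looking at, atom by atom? `[H]/N=[CH:1]\[C:6](=N/[H])[C:12](=O)[OH:3]>>N=[C:6]=[C:12]=O.[H]/N=[CH:1]\[OH:3]`. This is the first reaction, and I take its four named atoms in turn. C1 is an imine carbon. It bears one hydrogen, a double bond to a nitrogen and a single bond to C6. C6 is an imine carbon too, with a nitrogen of its own, and it is bonded to both C1 and C12. C12 is the carboxyl carbon, with a carbonyl oxygen and the hydroxyl oxygen O3 on it. O3 bears the acid hydrogen. I commit to that: a chain of three carbons, two imines, and a carboxylic acid at one end.

Now the changes. C1-O3 forms. C6-C1 breaks. C12-O3 breaks. C12-C6 rises to a double bond. One bond forms and two break. The hydroxyl group leaves C12 and ends on C1, and it keeps its hydrogen. The reacting atoms C1, C6, C12 and O3 form a ring of four atoms at the transition state. What is there at the end? `N=[C:6]=[C:12]=O` keeps C6 and C12 in a row of cumulated double bonds, with nitrogen at one end and oxygen at the other. `[H]/N=[CH:1]\[OH:3]` holds C1 with its hydrogen, its imine nitrogen and the hydroxyl oxygen O3. Every hydrogen stays on the atom that bore it at the start.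

And the other molecule? `C[CH:5]([N:10]=[CH2:7])[CH2:8]O>>C[CH:5]=[N+:10]=[CH-:7].O[CH3:8]`. This is the second reaction. C7 is the methylene carbon of an imine, and H7 is one of its two hydrogens. N10 is the imine nitrogen, double-bonded to C7 and single-bonded to C5. C5 is a saturated carbon with four partners: a methyl group, one hydrogen, N10 and C8. C8 is the methylene carbon that bears the alcohol's hydroxyl group. I commit to that: an imine of the methylene kind on a small amino alcohol skeleton.

The changes here. C8-H7 forms. C7-H7 breaks. C5-C8 breaks. C5-N10 rises to a double bond. Again one bond forms and two break. The hydroxymethyl group around C8 departs from C5 and picks up H7 on the way. That gives `O[CH3:8]`, which is methanol. What remains is `C[CH:5]=[N+:10]=[CH-:7]`. In it N10 has a double bond on each side and a positive formal charge, and C7 keeps one hydrogen and a negative formal charge.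

Now I set the two drawings side by side. Alike: each starts from one molecule with a carbon-nitrogen double bond. Each breaks one carbon-carbon bond. Each ends as two fragments, and one fragment in each is a chain of cumulated double bonds. Where do they part? The group that moves is a hydroxyl group in the first reaction and a single hydrogen atom in the second reaction. The products of the first reaction are drawn free of formal charges, while one product of the second reaction carries a plus and a minus. The functional groups differ too: an acid and two imines there, an alcohol, a methyl group and one imine here. I write down the bookkeeping: one or more of the bonds that form or break in the second reaction end at a hydrogen atom, in the first reaction none does; both start from one molecule and end as more than one.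

How high is each barrier, and in which kind of energy? I need the convention ahead of any number.

The level is ωB97M-V/def2-TZVP on geometries from B3LYP-D3(BJ)/def2-SVP in the gas phase throughout; each barrier is counted from the minimum at the reactant end of the path. Temperature 298.15 K; zero-point and thermal terms from the frequencies at B3LYP-D3(BJ)/def2-SVP. For the first reaction, in kcal/mol: 95.4 in electronic energy, 91.5 with zero-point energy, 91.7 as an enthalpy, 91.5 as a free energy (harmonic, 1 atm), 91.3 as a free energy (low modes after Grimme, 1 M). From electronic energy to free energy, the second reaction's barrier in kcal/mol reads 91.4, 85.5 (zero-point energy added), 86.0 (enthalpy), 84.1 (free energy, harmonic, 1 atm), 84.5 (free energy, low modes after Grimme, 1 M).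

What does zero-point energy do to each barrier? In the calculation, zero-point energy shifts the second reaction's barrier by -5.9 kcal/mol and the first reaction's by -3.9 kcal/mol; 2.0 kcal/mol lies between the two steps, and the lower one is the second reaction's. Which of the steps moves each barrier most? I go through all of them, and in both reactions the step that moves the barrier most is zero-point energy: -3.9 kcal/mol in the first, -5.9 kcal/mol in the second. The next step to look at runs from enthalpy to free energy. The computed terms say that from enthalpy to free energy (harmonic, 1 atm) the first reaction's barrier shifts by -0.2 kcal/mol and the second reaction's by -1.9 kcal/mol; 1.7 kcal/mol lies between the two steps, and the higher one is the first reaction's. Then the standard state changes. Moving the standard state from 1 atm to 1 M leaves both free-energy barriers as they are: in each reaction one species goes in and one saddle point comes out. Which barrier stands above the other, at the start of the walk and at its end? The calculation finds that the first reaction's barrier is the higher in both: by 4.0 kcal/mol in electronic energy and by 6.8 kcal/mol in free energy (low modes after Grimme, 1 M), a gap wider by 2.8 kcal/mol. How does this pair stand among other pairs of its kind? As in 82 of 100 pairs of this kind, the reaction with a hydrogen among the atoms whose bonds form or break has the lower zero-point step.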